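Look at the reaction on the board, all of you: `c1cccc2c1C(C(=C(C/C=C(/CC/C=C(\C)[CH2:4]c1ccc3c(cccc3)c1)C)C2=O)C)=O.c1ccc2C([N:2](C(=O)c2c1)[O:5])=O>>c1cccc2c1cc(cc2)[CH:4]/C(=C/CC/C(C)=C/CC1C(c2c(C(=O)C=1C)cccc2)=O)C.c12ccccc1C(=O)[N:2]([OH:5])C2=O`. The forecaster thought at once that C4 was doubly activated between the naphthyl ring and the trisubstituted alkene. In kind, the step is a hydrogen atom transfer to the phthalimide N-oxyl radical. On the left you see H4 on C4, and on the right you see it on O5. The forecaster was given the drawings, the changing bonds, the method and the questions, and no number.

What would you make of C4? The forecaster reasoned that a radical at C4 would spread into the aromatic system and across the allyl unit. It concluded that the C4-H4 bond would be unusually weak. It expected a fairly strong H4-O5 bond to form, since the two imide carbonyl groups should make the radical electron-poor and reactive. The forecaster expected an exothermic step. Polar stabilisation should help the transition state too.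

So would the barrier vanish? The forecaster judged that these oxyl radicals were not extremely reactive and that a transfer between carbon and oxygen would carry an intrinsic barrier. It argued that delocalisation of the new radical would be only partly developed at the saddle point. The forecaster inferred its figure for the barrier from these points.

And the shape of the transition state? The forecaster reasoned that an exothermic step would have a somewhat early transition state. It expected C4-H4 to be stretched only moderately there. It thought H4-O5 would be a little shorter than C4-H4, since oxygen-hydrogen bonds should be intrinsically shorter than carbon-hydrogen bonds.

Now the calculation. Geometries and energies were computed with a neural network potential, OrbMol v2. The potential was built to copy ωB97M-V with def2-TZVPD. The electronic energies were corrected by a small network taught on related steps at the potential's target DFT level. The measure is gas-phase electronic energy, from the complex of both partners.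

How high is the climb? You face a 19.9 kcal/mol barrier. The blind forecast of 10.0 kcal/mol for the barrier came out 9.9 kcal/mol too low. A single arrangement and conformer of the partners was followed, and a lower one may exist.

Turn to the radical's own N2-O5, in three pictures side by side: you have N2-O5 of length 1.25 Å at the path's reactant end, N2-O5 measuring 1.31 Å in the transition structure and N2-O5 measuring 1.36 Å at the path's end.

Next, the bond that breaks. Two pictures give you C4-H4 measuring 1.09 Å at the path's reactant end and C4-H4 measuring 1.24 Å in the transition structure. The guess of 1.27 Å for C4-H4 lay 0.03 Å too long.

And the bond that forms, H4-O5? Here you read H4-O5 measuring 0.98 Å at the product end of the path and H4-O5 measuring 1.33 Å in the transition structure. The forecast of 1.25 Å for H4-O5 was 0.08 Å too short. The guess that H4-O5 would be shorter than C4-H4 in the transition structure did not hold. Zero-point energy is left out of the electronic energies, and a hydrogen moves in this step.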